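Notes on this pair of ketenes. In `CC[CH:3]=[C:2]=O`, C3 carries an ethyl group and one hydrogen, and it is doubly bonded to C2, the carbonyl carbon of that ketene. In `CO[CH:9]=[C:1]=O`, C9 carries a methoxy group and one hydrogen, and it is doubly bonded to C1, the carbonyl carbon there. The whole reaction as drawn: `CC[CH:3]=[C:2]=O.CO[CH:9]=[C:1]=O>>CC[C@@H:3]1[C:2](=O)[C@@H:9](OC)[C:1]1=O`. The step drawn here, read from left to right, is a [2+2] cycloaddition of two ketenes to a cyclobutane-1,3-dione. Two bonds form, each joining a carbon of one ketene to a carbon of the other. C3-C1 forms between the ethyl-bearing carbon and the carbonyl carbon of the methoxy ketene. C2-C9 forms between the carbonyl carbon of the ethyl ketene and the methoxy-bearing carbon. C3-C2 drops to a single bond, and C9-C1 drops to a single bond. The product is a four-membered ring of carbon atoms, read round as C3, C2, C9, C1. C2 and C1 are now ketone carbons, and C3 and C9 each stand between them. The product is drawn with defined stereocentres at C3 and C9. The level is B3LYP-D3(BJ)/def2-SVP throughout, and the kind of energy is electronic; as its zero a barrier has the separated molecules; no structure was relaxed in a solvent model: each such model acts on the gas-phase geometries as they are. For this step the calculation gives a barrier of 4.7 kcal/mol in the gas phase and of 2.6 kcal/mol in a conductor-like polarizable continuum model of toluene, a shift of -2.1 kcal/mol with the change of medium. Taking the 51 counted steps of the class together, a median shift of -2.5 kcal/mol is found, and a span of -3.5 kcal/mol to -1.7 kcal/mol for eight of ten; this step is not one of the counted; it lies within that span. Should a further step of the class come up, to get the barrier in the conductor-like model of toluene, take 2.5 kcal/mol off the one in the gas phase, the margin being 1.0 kcal/mol, the farthest that the span runs from its median; the margin speaks of the shift alone and leaves open whether the continuum model is right. Taking this step as the case, 4.7 kcal/mol less 2.5 kcal/mol is 2.2 kcal/mol; in the conductor-like model of toluene the calculation finds 2.6 kcal/mol, a distance of 0.4 kcal/mol, inside the margin; without the 2.5 kcal/mol of the rule the gap is 2.1 kcal/mol.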